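Which bonds have to be made and broken between the labelled atoms of `Fc1ccc([C:1]#[N+:6][S-:4])cc1.CC(C)(C)[C:2]#[CH:8]>>CC(C)(C)[c:2]1[c:1](-c2ccc(F)cc2)[n:6][s:4][cH:8]1`, and what barrier does this step carry? The step drawn here, read from left to right, is a 1,3-dipolar cycloaddition of a nitrile sulfide to an alkyne. C1-C2 and S4-C8 have to be made, and no bond has to be broken outright. The nitrile sulfide `Fc1ccc([C:1]#[N+:6][S-:4])cc1` is a chain of three atoms, C1, N6 and S4: C1 is joined to N6 by a triple bond and N6 to S4 by a single bond, with a formal positive charge on N6 and a formal negative charge on S4. C1 also bears a phenyl ring with a fluorine para to it. The alkyne `CC(C)(C)[C:2]#[CH:8]` is terminal: C2 and C8 share a triple bond, C2 bears a tert-butyl group and C8 bears one hydrogen. In the product `CC(C)(C)[c:2]1[c:1](-c2ccc(F)cc2)[n:6][s:4][cH:8]1`, a five-membered ring runs from C1 to C2, C8, S4 and N6 and back to C1. This ring is an isothiazole. C1-N6 and C2-C8, each drawn triple on the left, stand as ring bonds of that product. The new bond C1-C2 joins the carbon bearing the fluorophenyl group to the carbon bearing the tert-butyl group, and the new bond S4-C8 joins the sulfur to the carbon bearing the hydrogen. The zero of every barrier is the separated molecules; nothing was optimised in a solvent model: the gas-phase geometries are kept, and the energy in such a model is computed on them as they are; every barrier here is an electronic energy at B3LYP-D3(BJ)/def2-SVP. The barrier of this step is 12.3 kcal/mol in the gas phase, 15.2 kcal/mol in a conductor-like polarizable continuum model of acetonitrile, a shift of +2.9 kcal/mol with the change of medium. Among the steps counted for the class, 413 in all, the shift of the barrier has +2.5 kcal/mol as its median and +1.9 kcal/mol to +3.8 kcal/mol as the span of eight in ten; this step is one of the counted; it lies within that span. When a further step of the class is taken up, the class's rule gives that step's barrier in the conductor-like model of acetonitrile as the one in the gas phase plus 2.5 kcal/mol, the margin being 1.3 kcal/mol (so far does the span reach from its median); the margin is on the shift alone, not on how true the continuum model is; more than half of the median shift is margin here (1.3 kcal/mol of 2.5 kcal/mol): the direction carries to a further step, the size much less so. Worked through for this step, 12.3 kcal/mol plus 2.5 kcal/mol equals 14.8 kcal/mol, while the conductor-like model of acetonitrile gives 15.2 kcal/mol, and that leaves 0.4 kcal/mol, inside the margin; without the 2.5 kcal/mol of the rule the gap is 2.9 kcal/mol.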